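`C[Si:7](C)(C)[C@H:3]1[CH:8]=[CH:2][CH:5]=[C:6]1c1ccco1`

Two substituents mark the ring in this case. A trimethylsilyl group sits on C3, the one saturated ring carbon, which also bears a hydrogen; a furan ring sits on C6, a neighbour of C3 and one end of a ring double bond. The reaction as drawn is `C[Si:7](C)(C)[C@H:3]1[CH:8]=[CH:2][CH:5]=[C:6]1c1ccco1>>C[Si:7](C)(C)[C@@H:8]1[CH:3]=[C:6](c2ccco2)[CH:5]=[CH:2]1`.

The carbocycle of the reactant is a five-membered ring with two double bonds joined through one single bond, and the carbocycle of the product has the same size and the same count of double bonds. Reading the labels, C8-C2 and C5-C6 are the double bonds of the reactant, C2-C5 is the single bond that links them, and C3 closes the ring between C8 and C6. C3 has two ring neighbours: C6 with the furan ring and C8 with a hydrogen. The product places the silicon on C8. Si7-C3 breaks and Si7-C8 forms, so the trimethylsilyl group passes to the adjacent ring carbon with its three methyl groups intact. The furan ring stays on C6, and none of its bonds changes as drawn.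

The double bonds of the ring answer to this transfer. C3 keeps its hydrogen and C3-C6 rises to a double bond; C8 becomes the saturated ring carbon and C8-C2 drops to a single bond. Further round the ring, C2-C5 rises to a double bond and C5-C6 drops to a single bond. C6 thus stands at a double bond on both sides of the arrow, with C5 in the reactant and with C3 in the product. In the product C3 lies between the silicon-bearing carbon and the furan-bearing carbon, which are direct neighbours in the reactant. Reactant and product are isomers.

Energies are electronic, at B3LYP-D3(BJ)/def2-SVP; the barrier is counted from the minimum at the reactant end of the path; each number in a solvent rests on single points at the gas-phase geometries and is set against the gas phase; 0.5 kcal/mol or less counts as about the same. For this transfer of silicon from C3 to C8, the calculation gives a barrier of 15.4 kcal/mol in the gas phase. Acetonitrile lowers the barrier by 0.6 kcal/mol in the conductor-like model and lowers it by 0.6 kcal/mol in SMD. Toluene lowers the barrier by 0.3 kcal/mol in the conductor-like model and lowers it by 0.2 kcal/mol in SMD: both count as about the same as in the gas phase. In the conductor-like model the barrier comes out about the same in acetonitrile and in toluene: 0.3 kcal/mol apart. Charges are IAO charges. The labelled atoms are, as drawn, the silicon Si7 and the ring carbons C3, C8, C2, C5 and C6: at them Si7-C3 breaks, Si7-C8 forms, C3-C6 and C2-C5 rise to double bonds, and C8-C2 and C5-C6 drop to single bonds. At the transition state the labelled atoms bear about as much charge, signs aside, as at the reactant end of the path. In every 100 steps computed alike whose labelled atoms bear about as much charge, signs aside, at the transition state, acetonitrile in the conductor-like model lowers the barrier in 51, raises it in 16 and leaves it about the same in 33: this step belongs to the 51 with the lower barrier; in SMD acetonitrile lowers this step's barrier.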